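`CC(C)(C)C[C@@:2]1([Cl:9])[N:1]=[N:7]1`

Start with what is drawn. The carbon that reacts, C2, carries a chlorine atom, Cl9, and a methylene group, and that methylene group bears a tert-butyl group. Here is the step: `CC(C)(C)C[C@@:2]1([Cl:9])[N:1]=[N:7]1>>CC(C)(C)C[C:2][Cl:9].[N:1]#[N:7]`. As drawn, from left to right, this step is a loss of dinitrogen from a diazirine to a carbene. What is the molecule on the left? It is `CC(C)(C)C[C:2]1([Cl:9])[N:1]=[N:7]1`, a three-membered ring of one carbon and two nitrogens, with a double bond between the nitrogens. And on the right? You find two molecules. One is `CC(C)(C)C[C:2][Cl:9]`, the carbene, whose divalent carbon is C2. The other is `[N:1]#[N:7]`, dinitrogen. Which bonds are gone? C2-N1 and C2-N7 break, and the ring opens. Which bonds are new? You can draw no new link between two atoms that were apart on the left. N1 and N7 are joined on both sides of the arrow. The double bond drawn between them on the left is a triple bond on the right. Energies, geometries and harmonic frequencies alike come from B3LYP-D3(BJ)/def2-SVP, gas phase; the two reaction energies told here are taken between the separate, relaxed molecules of the two sides, as the product side's energy less the reactant side's; the class is one in which one molecule becomes two. A correction of -4.5 kcal/mol leads from this step's reaction energy of 13.7 kcal/mol in electronic energy to 9.2 kcal/mol with zero-point energy. The correction is a change in zero-point energy, the energy that every vibration keeps even at absolute zero: two molecules made from one have fewer vibrations together than the one had. Over 8,144 computed steps of every class in which one molecule becomes two (up to 24 non-hydrogen atoms), the median of the corrections is -3.8 kcal/mol and four in five fall between -5.0 kcal/mol and -2.4 kcal/mol; where no class is known, take 3.8 kcal/mol off the electronic reaction energy and keep a margin of 1.4 kcal/mol. In this class by itself 107 steps are counted: a median correction of -4.1 kcal/mol, with four in five from -4.4 kcal/mol to -3.2 kcal/mol; this step's own correction lies under that range. The finer rule puts the reaction energy with zero-point energy of a further step of the class at its electronic reaction energy less 4.1 kcal/mol, margin 0.9 kcal/mol, that range's farthest reach from its median; it is the correction's spread that the margin measures: how accurate the reaction energy is at this level is another matter. On this step, by the count of molecules alone, 13.7 kcal/mol less 3.8 kcal/mol gives 9.9 kcal/mol, 0.7 kcal/mol from the computed 9.2 kcal/mol: inside the count's margin of 1.4 kcal/mol. By the class's rule the estimate is 13.7 kcal/mol less 4.1 kcal/mol, or 9.6 kcal/mol: a gap of 0.4 kcal/mol to the computed 9.2 kcal/mol, inside that rule's margin of 0.9 kcal/mol; the nearer estimate is the class's; since the class's margin is the longer side of the class's range, a step beyond the end nearer the median can still lie inside that margin. With the geometries unchanged, a better level, ωB97M-V/def2-TZVP, gives this step an electronic reaction energy of +6.7 kcal/mol.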